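In `C[C:5]1(C)[CH:1]=[C:3](Oc2ccccc2)[CH:8]=[CH:6][S:7]1>>C[C:5](C)=[CH:1]/[C:3](Oc1ccccc1)=[CH:8]\[CH:6]=[S:7]`, S7-C5 is the one bond that has to break, and no pair of atoms needs joining that is not joined already.

The step drawn here, read from left to right, is a six-electron ring opening of a 2H-thiopyran, in which the bond from sulfur to the saturated ring carbon breaks, to an open-chain thiocarbonyl compound with a cis middle double bond.

On the left stands a ring of six atoms, one sulfur and five carbons. S7 holds two single bonds, one to C5 and one to C6, and carries nothing else. C5 bears two methyl groups and has C1 as its other ring neighbour. C1 and C3 share one ring double bond, C8 and C6 share the other, and a single bond joins C3 to C8. C3 bears a phenoxy group, attached through its oxygen, and C1, C8 and C6 bear one hydrogen each.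

On the right stands an open chain, and its atoms run S7, C6, C8, C3, C1, C5. S7 is now a chain end, tied to C6 alone, and C5 with its two methyl groups is the other chain end. S7-C6 rises to a double bond, and this is the thiocarbonyl group of the product. C5-C1 rises to a double bond, which gives the chain an alkene end with two methyl groups on its outer carbon. C3-C8 rises to a double bond, the middle one of the chain. C1-C3 drops to a single bond. C8-C6 drops to a single bond as well.

By reaction energy is meant the difference between the reactant and the product, each at its lowest located minimum; one set of geometries, optimised at B3LYP-D3(BJ)/def2-SVP, serves both levels; all energies are electronic energies in the gas phase.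

The reaction energy of this step is 6.6 kcal/mol at B3LYP/def2-SVP, 10.6 kcal/mol at B3LYP-D3(BJ)/def2-SVP, a shift of +4.0 kcal/mol.

Within the class, over 290 counted steps, the same change of level shifts the reaction energy by +2.7 kcal/mol in the median, by +1.4 kcal/mol to +4.0 kcal/mol in eight of ten; among those counted, this step lies at the upper end of that span.

On a further step of the class, its reaction energy at B3LYP/def2-SVP plus 2.7 kcal/mol stands for the one at B3LYP-D3(BJ)/def2-SVP, give or take 1.3 kcal/mol, that span's farthest reach from its median; what the margin covers is the shift's spread among the counted steps, not the error of either level.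

Applied to this step, the rule turns 6.6 kcal/mol into 9.3 kcal/mol (plus 2.7 kcal/mol), against 10.6 kcal/mol at B3LYP-D3(BJ)/def2-SVP; 1.3 kcal/mol apart, inside the margin.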